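`N#Cc1ccc([CH2:9]/[CH:10]=[CH:2]\[CH:3]=[CH:4]/[CH:1]=[CH2:11])cc1>>N#Cc1ccc(/[CH:9]=[CH:10]/[CH:2]=[CH:3]\[CH:4]=[CH:1]/[CH3:11])cc1`

`NC(=O)[CH2:9]/[CH:10]=[CH:2]\[CH:3]=[CH:4]/[CH:1]=[CH2:11]>>NC(=O)/[CH:9]=[CH:10]/[CH:2]=[CH:3]\[CH:4]=[CH:1]/[CH3:11]`

As drawn, from left to right, either reaction is a [1,7]-sigmatropic hydrogen shift.

The 4-cyanophenyl member and the carbamoyl member share a chain of seven carbon atoms, running C9, C10, C2, C3, C4, C1, C11. In both reactants, C9 is a saturated carbon that bears two hydrogens, one of them H9, and three conjugated double bonds, C10-C2, C3-C4 and C1-C11, run along the rest of the chain to a methylene end at C11. In both reactions the bond H9-C11 forms and the bond H9-C9 breaks, which carries H9 from one end of the chain to the other. Along the chain, C9-C10, C2-C3 and C4-C1 each rises to a double bond, and C10-C2, C3-C4 and C1-C11 each drops to a single bond. The one group that differs stands directly on C9, an atom that loses a bond to H9. In the 4-cyanophenyl member this group is a benzene ring joined to C9 through one ring carbon, with a cyano group on the ring carbon opposite. In the carbamoyl member it is a carbonyl carbon joined to C9 and bearing an oxygen and an amino group. The products are conjugated trienes: the chain now ends in a methyl group at C11, and the group on C9 stands on a doubly bonded carbon.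

Gaps of 1.0 kcal/mol or less are left uncalled; the kind of energy and the medium stay the same throughout: electronic energy, in the gas phase; the zero of both barriers is the reactant at its lowest located minimum; no structure is optimised anew for either level: the geometries are those of B3LYP-D3(BJ)/def2-SVP.

At M06-2X/def2-TZVP one finds a barrier of 23.3 kcal/mol for the 4-cyanophenyl member and of 24.5 kcal/mol for the carbamoyl member: the 4-cyanophenyl member has the lower barrier, by 1.2 kcal/mol.

The barriers at ωB97M-V/def2-TZVP are 24.9 kcal/mol for the 4-cyanophenyl member and 25.7 kcal/mol for the carbamoyl member: 0.8 kcal/mol apart, and so too close to call.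

Set against M06-2X/def2-TZVP, ωB97M-V/def2-TZVP moves the 4-cyanophenyl member's barrier by +1.6 kcal/mol and the carbamoyl member's by +1.2 kcal/mol; the carbamoyl member's barrier less the 4-cyanophenyl member's makes a gap of +1.2 kcal/mol before the change and of +0.8 kcal/mol after, a move of 0.4 kcal/mol.

With 164 pairs of 66 reactions of this class counted, barriers move by 1.4 kcal/mol in the median, gaps by 0.2 kcal/mol, each taken without its sign; in eight of ten pairs the gap moves by 0.4 kcal/mol at most; 97 of the pairs have a gap that is called at M06-2X/def2-TZVP: at ωB97M-V/def2-TZVP the order is kept in 87 of these, turned round in none and too close to call in 10; this pair is among those counted.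

With a further pair of the class in view, the gap at ωB97M-V/def2-TZVP is estimated as the gap at M06-2X/def2-TZVP, plus or minus 0.4 kcal/mol in eight cases of ten; against a gap's 0.2 kcal/mol, a barrier's own median move is 1.4 kcal/mol: twice as much or more; these numbers leave aside how near either level comes to the truth.

For this pair the gap's move is 0.4 kcal/mol: within the 0.4 kcal/mol that covers eight cases of ten; the pair's order, called at M06-2X/def2-TZVP, comes too close to call at ωB97M-V/def2-TZVP.

How often such an estimate holds was counted on some computed cases of the class; for further cases it may hold less often.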